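`Br[c:7]1o[cH:9][cH:1][cH:4]1.O=C/[CH:6]=[CH:8]/Cl>>O=C[C@H:6]1[C@@H:9]2O[C@@:7](Br)([CH:4]=[CH:1]2)[C@@H:8]1Cl`

`Br[c:7]1o[cH:9][cH:1][cH:4]1.O=C/[CH:6]=[CH:8]/C(F)(F)F>>O=C[C@@H:6]1[C@H:9]2O[C@:7](Br)([CH:4]=[CH:1]2)[C@H:8]1C(F)(F)F`

The pair shown is made of two reactions of a single class: from left to right as drawn, a Diels-Alder reaction each time.

Both the chloro member and the trifluoromethyl member have a furan ring on the left-hand side, with bromine on C7 and the ring oxygen bonded to C7 and C9. The second left-hand molecule in each member carries a formyl group on C6 and has a double bond between C6 and C8. On the right-hand side of each member stands one molecule: a six-membered carbon ring of C7, C8, C6, C9, C1 and C4, bridged between C7 and C9 by the oxygen of the furan. Two bonds that the left-hand side lacks are present in it: C7-C8 forms and C9-C6 forms. C7-C4, C1-C9 and C8-C6 each drops to a single bond, and C4-C1 rises to a double bond. The one group changed stands on C8: a chlorine atom in the chloro member, a trifluoromethyl group in the trifluoromethyl member. It therefore sits on an atom whose bonds change, on both sides. On the left-hand side, C8 is an end of the double bond; on the right-hand side, C8 is a ring carbon bonded to C7 and C6.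

The same structures, those optimised at B3LYP-D3(BJ)/def2-SVP, are used at both levels; only the level changes; the reaction energies stay electronic and in the gas phase; either member's reaction energy is a difference between the separate, relaxed molecules of the two sides: right-hand side less left-hand side; lower means more negative or less positive, and a lower member is named only where the two differ by more than 1.0 kcal/mol.

At B3LYP-D3(BJ)/def2-SVP, -7.5 kcal/mol is computed as the reaction energy of the chloro member, -11.0 kcal/mol as that of the trifluoromethyl member; the trifluoromethyl member's reaction energy is the lower of the two, by 3.5 kcal/mol.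

At B3LYP-D3(BJ)/def2-TZVP the reaction energy of the chloro member is -2.5 kcal/mol and that of the trifluoromethyl member -4.6 kcal/mol, so that the trifluoromethyl member lies 2.1 kcal/mol lower.

On paper, the trifluoromethyl member's reaction forwards and the chloro member's backwards add up to an exchange, whose energy is the trifluoromethyl member's reaction energy less the chloro member's.

Putting B3LYP-D3(BJ)/def2-TZVP in place of B3LYP-D3(BJ)/def2-SVP shifts the chloro member's reaction energy by +5.0 kcal/mol and the trifluoromethyl member's by +6.4 kcal/mol; the difference between the two changes by 1.4 kcal/mol, from -3.5 kcal/mol to -2.1 kcal/mol.

For 3,580 pairs from 3,825 reactions of the class, one reaction energy shifts by 7.7 kcal/mol and a pair's difference by 0.4 kcal/mol (median sizes); in eight pairs out of ten the difference changes by 0.9 kcal/mol at most; of 2,304 pairs with a lower member at B3LYP-D3(BJ)/def2-SVP, that member is still the lower at B3LYP-D3(BJ)/def2-TZVP in 2,049, the other one in 27, and the call is too close in 228; this pair was itself counted.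

If the pair is a new one of this class, carry the difference at B3LYP-D3(BJ)/def2-SVP over unchanged; eight times out of ten the difference at B3LYP-D3(BJ)/def2-TZVP lies within 0.9 kcal/mol of that; of the 2,304 ranked pairs the ranking survives in 2,049; one reaction energy alone shifts by 7.7 kcal/mol in the median, at least double the 0.4 kcal/mol of a difference; what is measured is the change of level, not the error of either level.

For this pair the rule is off by 1.4 kcal/mol, a miss outside the 0.9 kcal/mol that covers eight pairs in ten; and the trifluoromethyl member keeps the lower reaction energy from B3LYP-D3(BJ)/def2-SVP to B3LYP-D3(BJ)/def2-TZVP.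

How often such an estimate holds was counted on some computed cases of the class; for further cases it may hold less often.

The reaction energies are better taken from ωB97M-V/def2-TZVP, which on the same geometries gives -13.0 kcal/mol for the chloro member and -15.6 kcal/mol for the trifluoromethyl member.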